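The bonds to make and break are read from the labelled reaction `COC(=O)C[C:7](=[CH2:1])[CH2:9][O:3][S@@:6](C)=O>>COC(=O)C[C:7]([CH2:1][S@:6](C)(=O)=[O:3])=[CH2:9]`: C1-S6 forms and C9-O3 breaks. As drawn, from left to right, this step is a [2,3] rearrangement of an allyl sulfinate to an allyl sulfone. The reactant is a methyl ester whose methylene carbon beside the carbonyl group is bonded to C7. C7 also carries two further carbons: C1, a terminal methylene end joined to it by a double bond, and C9, a methylene carbon joined to it by a single bond. C9 carries O3, and O3 links it to S6, which bears a methyl group and a second oxygen atom joined by a double bond. In the product the ester side chain stands on C7, C9 is the terminal methylene end, and C1 is the methylene carbon bonded to S6. S6 there carries C1, the methyl group and two doubly bonded oxygen atoms. C7-C9 rises to a double bond, C1-C7 drops to a single bond, and O3-S6 rises to a double bond. At the saddle point C1, C7, C9, O3 and S6 form a ring of five atoms. No structure was relaxed in a solvent model: each such model acts on the gas-phase geometries as they are; all barriers rest on electronic energies from B3LYP-D3(BJ)/def2-SVP; the zero of every barrier is the reactant at its lowest located minimum. For this step a barrier of 38.0 kcal/mol in the gas phase stands beside one of 34.7 kcal/mol in a conductor-like polarizable continuum model of acetonitrile: the change of medium shifts the barrier by -3.3 kcal/mol. In the class as counted, 96 steps, the shift of the barrier has -3.2 kcal/mol as its median and -4.4 kcal/mol to -2.5 kcal/mol as the span of eight in ten; this step, itself counted, lies within that span. With a further step of the class in view, its barrier in the gas phase less 3.2 kcal/mol stands for the one in the conductor-like model of acetonitrile; the margin on that is 1.2 kcal/mol, the farthest that the span runs from its median; such a margin leaves the continuum model's own error aside. Taking this step as the case, 38.0 kcal/mol less 3.2 kcal/mol is 34.8 kcal/mol; the barrier computed in the conductor-like model of acetonitrile is 34.7 kcal/mol, so that 0.1 kcal/mol lies between the two, inside the margin; without the 3.2 kcal/mol of the rule the gap is 3.3 kcal/mol.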